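The bonds to name stand in the drawing itself: `c1c2n(C(N(c3n[nH]c(C4(C)CC4)[c:3]3)C[CH:9]=[CH2:7])=O)ccc2cc(Oc2cc(CNC)ncn2)c1>>N(C)Cc1ncnc(c1)Oc1cc2ccn(C(=O)N3c4n[nH]c(C5(C)CC5)[c:3]4[CH2:7][CH:9]C3)c2cc1`. C7-C3 forms, and no bond breaks. C7-C9 becomes a single bond.

The drawing shows a six-membered ring closure by an aryl radical onto an allyl group.

What stands on the reacting atoms? C3 is the pyrazole ring carbon that carries the unpaired electron in the reactant. One of its ring neighbours bears the methylcyclopropyl group, and the other bears a nitrogen. That nitrogen holds the allyl group, whose middle carbon is C9 and whose terminal carbon is C7. The same nitrogen also holds the carbonyl group that links it to the indole nitrogen. In the product, the unpaired electron stands on C9, and C3 and C7 belong to the new ring.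

How close do C7 and C3 come at the transition state? The new bond appears as C7-C3 at 2.37 Å at the saddle, against C7-C3 at 1.50 Å in the path's last minimum.

And what has happened to the double bond there? Set side by side, the computation returns C7-C9 of length 1.32 Å at the reactant end of the path, C7-C9 at 1.34 Å at the saddle and C7-C9 at 1.49 Å at the path's end.

How high is the barrier, and what is the reaction energy? For these energies, values are gas-phase free energy (Grimme's treatment of low modes, 1 atm and 298 K), measured from the minimum on the reactant side. The origin of both energies and geometries is OrbMol v2, a neural network potential. Here the calculation yields a barrier of 3.8 kcal/mol. Last comes a reaction energy that comes to -42.3 kcal/mol from start to end of the path. A single starting conformer lies behind the barrier. The potential aims to copy ωB97M-V with def2-TZVPD.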